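Two bonds have to be made and two broken in `C[S:6]C.COc1ccc([C:5](=[O:1])[O:8][OH:4])cc1>>C[S:6](C)=[O:4].COc1ccc([C:5]([OH:1])=[O:8])cc1`: S6-O4 and H4-O1 form, while O4-H4 and O4-O8 break. The step drawn here, read from left to right, is an oxidation of a sulfide or thiophene at sulfur by a peracid. The sulfide is dimethyl sulfide, in which S6 carries two methyl groups and no oxygen. The peracid is para-methoxyperbenzoic acid: a six-membered benzene ring with a methoxy group on one carbon and the peroxy acid group on the carbon opposite. In that group, C5 is attached to the ring, has a double bond to O1 and a single bond to O8. O8 is joined by a single bond to O4, and O4 carries H4, so the chain runs from C5 through O8 and O4 to H4. O4 is therefore the terminal oxygen of the peroxy chain, and O8 is the inner oxygen, attached to C5. Both bonds at O4 are lost as drawn: O4 ends up on S6, and H4 ends up on O1, the oxygen that starts as the carbonyl oxygen on C5. At C5, O8-C5 rises to a double bond and C5-O1 drops to a single bond. In the products, S6 bears O4 as the drawn double-bonded oxygen of dimethyl sulfoxide, and C5 is the carboxylic acid carbon of para-methoxybenzoic acid, with O8 as its carbonyl oxygen and O1 as its hydroxyl oxygen bearing H4. All four species are neutral as drawn, with no formal charge on any atom. Counted from the separated molecules: electronic energies, gas phase, geometries from B3LYP-D3(BJ)/def2-SVP throughout. At B3LYP-D3(BJ)/def2-SVP this step's barrier is 4.8 kcal/mol, at B3LYP-D3(BJ)/def2-TZVP 4.5 kcal/mol: a move by -0.3 kcal/mol. For that change the class's median is +0.6 kcal/mol over 56 steps computed alike; eight of ten lie between -0.8 kcal/mol and +2.1 kcal/mol; this step lies inside that span. For a next step of this class computed alike: add the class's median to the barrier at B3LYP-D3(BJ)/def2-SVP and allow for 1.5 kcal/mol: so near the sum came to the barrier at B3LYP-D3(BJ)/def2-TZVP in eight of ten or more of these steps. Tried on this step: 5.4 kcal/mol expected, 4.5 kcal/mol found at B3LYP-D3(BJ)/def2-TZVP: off by 0.9 kcal/mol, inside the allowance.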